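Start with the structures and see what sits on the reacting atoms: `CC/[CH:4]=[CH:9]/[CH:6]=[CH2:8].N#C[C:2]#[CH:7]>>CC[C@H:4]1[CH:9]=[CH:6][CH2:8][C:2](C#N)=[CH:7]1`. On the left, an ethyl group sits on C4, at one end of a chain of four reacting carbons, C4, C9, C6 and C8, and C8 is a methylene end. In the other molecule, C2 carries the cyano group and C7 carries a hydrogen. Two new bonds form, C8-C2 and C4-C7. C6-C9 rises to a double bond, while C8-C6 and C9-C4 each drop to a single bond. C2-C7 is drawn triple on the left and double on the right. The product's ring has six atoms.

As drawn, from left to right, this step is a Diels-Alder reaction with an alkyne as the dienophile.

What would a forecaster make of these structures alone? The forecaster reasoned that the cyano group would make the alkyne a reasonable partner for a mildly electron-rich chain. The forecaster argued that alkynes should react more sluggishly than matching alkenes, because a linear carbon framework would have to bend. The forecaster concluded that the barrier should sit somewhat above that of a simple activated alkene with an unsubstituted partner. For the reaction energy the forecaster reasoned that the alkyne pi bond, which it mistakenly called strong (the pi bond an alkyne gives up is weaker than an alkene's), would give way to a normal alkene and new sigma bonds. It expected more energy to be released than with an alkene.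

Now the barrier. Before any energy, fix the terms: unless something else is named, an energy here is an electronic energy at ωB97M-V/def2-TZVP on geometries from B3LYP-D3(BJ)/def2-SVP in the gas phase and a barrier is counted from the separated molecules. The calculation finds a 19.0 kcal/mol barrier above the separated molecules, in electronic energy at ωB97M-V/def2-TZVP//B3LYP-D3(BJ)/def2-SVP in the gas phase. The blind forecast of 21.0 kcal/mol for the barrier in electronic energy above the separated molecules at ωB97M-V/def2-TZVP//B3LYP-D3(BJ)/def2-SVP in the gas phase was 2.0 kcal/mol too high, which counts as a hit.

What happens as you leave the bare electronic energy? The first stop is a 20.0 kcal/mol barrier above the separated molecules, in electronic energy with zero-point energy at ωB97M-V/def2-TZVP//B3LYP-D3(BJ)/def2-SVP in the gas phase. The next stop is a 19.3 kcal/mol barrier above the separated molecules, in enthalpy at ωB97M-V/def2-TZVP//B3LYP-D3(BJ)/def2-SVP in the gas phase. Then you arrive at a 31.0 kcal/mol barrier above the separated molecules, in free energy (harmonic, 1 atm) at ωB97M-V/def2-TZVP//B3LYP-D3(BJ)/def2-SVP in the gas phase.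

And the soft vibrations? The treatment of low modes after Grimme places each vibration's entropy between that of a harmonic oscillator and that of a free rotor, closer to the rotor the softer the vibration, while zero-point energy and enthalpy stay harmonic. That treatment brings you to a 31.5 kcal/mol barrier above the separated molecules, in free energy (low modes after Grimme, 1 atm) at ωB97M-V/def2-TZVP//B3LYP-D3(BJ)/def2-SVP in the gas phase. Change the standard state and you find a 29.1 kcal/mol barrier above the separated molecules, in free energy (harmonic, 1 M) at ωB97M-V/def2-TZVP//B3LYP-D3(BJ)/def2-SVP in the gas phase. Beside it stands a 29.6 kcal/mol barrier above the separated molecules, in free energy (low modes after Grimme, 1 M) at ωB97M-V/def2-TZVP//B3LYP-D3(BJ)/def2-SVP in the gas phase.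

From where do you count? The complex of the two partners is a starting point of its own, and from it you get an 18.5 kcal/mol barrier above the complex of the two partners, in electronic energy at ωB97M-V/def2-TZVP//B3LYP-D3(BJ)/def2-SVP in the gas phase. You can also quote a 21.4 kcal/mol barrier above the complex of the two partners, in free energy (low modes after Grimme, 1 atm) at ωB97M-V/def2-TZVP//B3LYP-D3(BJ)/def2-SVP in the gas phase. The barrier in electronic energy at B3LYP-D3(BJ)/def2-SVP in the gas phase counted from the complex of the two partners and that counted from the separated molecules lie 0.4 kcal/mol apart, which counts as about the same. The depth of the complex is no sharp number here: in a double-zeta basis close partners borrow each other's basis functions, and that lowers both the complex and the transition state by a few kcal/mol against the separated molecules.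

Where does the step lead? The path ends with a reaction energy that comes to -67.0 kcal/mol between the minima at the two ends of the path, in electronic energy at ωB97M-V/def2-TZVP//B3LYP-D3(BJ)/def2-SVP in the gas phase. The second count yields a reaction energy that comes to -67.3 kcal/mol between the separate, relaxed molecules of the two sides, in electronic energy at ωB97M-V/def2-TZVP//B3LYP-D3(BJ)/def2-SVP in the gas phase. You can also read a reaction energy that comes to -65.3 kcal/mol between the minima at the two ends of the path, in electronic energy at B3LYP-D3(BJ)/def2-SVP in the gas phase. The blind forecast of -42.0 kcal/mol for the reaction energy in electronic energy between the separate, relaxed molecules of the two sides at ωB97M-V/def2-TZVP//B3LYP-D3(BJ)/def2-SVP in the gas phase was 25.3 kcal/mol too high.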